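`N[C:5](=O)[N@H+:6]([O-:2])[CH2:3]O`

Two bonds carry this step: C3-O2 forms and C3-N6 breaks. In the reactant `N[C:5](=O)[N@H+:6]([O-:2])[CH2:3]O` the carbon C3 hangs on the positively charged nitrogen N6, which also holds the negatively charged oxygen O2 and the carbonyl carbon C5. In the product `N[C:5](=O)[NH:6][O:2][CH2:3]O` the same carbon sits on O2, and N6 keeps its hydrogen and its neighbour C5. C3, N6 and O2 make up a ring of three atoms at the saddle point.

The two members differ in one group on C3. In the hydroxy member C3 bears a hydroxy group; in the hydrogen member, `N[C:5](=O)[N@H+:6]([O-:2])[CH3:3]`, a hydrogen stands in its place, and C3 is a plain methyl carbon. The change therefore sits directly on the atom that takes part in both changing bonds. What does it do to the barrier? How long are the two bonds to C3 at each saddle point? What charge sits on C3 and on the two atoms beside it?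

For the energies, the level is B3LYP-D3/TZVP in the gas phase and the energies are given in electronic energy, unless something else is named; a barrier is counted from the reactant as the data set optimised it on its own. The energies are the RGD1 data set's own, at B3LYP-D3/TZVP; the set assigned each saddle point to its reaction with a trained classifier and reports no path followed from any of them at a DFT level; bond orders and charges are ours, at B3LYP-D3(BJ)/def2-SVP on the data set's geometries. The calculation gives the effect of the swap directly: from the hydrogen member to the hydroxy member the barrier in electronic energy at B3LYP-D3/TZVP in the gas phase (above the reactant as the data set optimised it on its own) goes down by 10.0 kcal/mol, from 58.3 kcal/mol to 48.3 kcal/mol.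

Now the two saddle points, side by side. The bond to ask about next is C3-N6, the one that holds the substituted carbon in the reactant. The calculation finds that C3-N6 at the transition state of the hydroxy member, 2.07 Å, is longer than that bond at the transition state of the hydrogen member, 1.85 Å. For the new bond to oxygen it finds that C3-O2 at the transition state of the hydroxy member, 2.07 Å, is longer than that bond at the transition state of the hydrogen member, 1.92 Å.

For what comes next, by bond order is meant the Wiberg bond order in the IAO basis, by charge the IAO charge, at B3LYP-D3(BJ)/def2-SVP on the data set's geometries. On the two bonds within one member, at the transition state of the hydroxy member, C3-O2 is less advanced than C3-N6. On where the saddle point lies between the two sides, the transition state is central in both members.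

Then the charges, beginning with the carbon that bears the varied group. According to the calculation, the charge on C3 at the transition state of the hydrogen member, -0.14 e, is more negative than that at the transition state of the hydroxy member, 0.18 e. On the nitrogen, the charge on N6 at the transition state of the hydroxy member, -0.17 e, is more negative than that at the transition state of the hydrogen member, -0.12 e. On the oxygen, the charge on O2 at the transition state of the hydroxy member, -0.64 e, is more negative than that at the transition state of the hydrogen member, -0.56 e.

The product side is one molecule in both members, and for it the calculation gives that the reaction energy in electronic energy at B3LYP-D3/TZVP in the gas phase (between the molecules of the two sides, each as the data set optimised it on its own) for the hydrogen member, -14.8 kcal/mol, is higher than that for the hydroxy member, -17.2 kcal/mol.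

Which charge at the transition state goes with the barrier in this pair? In this pair the lower barrier in electronic energy at B3LYP-D3/TZVP in the gas phase goes with the more negative charge on O2 at the transition state.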